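Two substituents define this case, and both can be read off the drawing: in `N#CC[N:1]=[N+:8]=[N-:5].CO[C:9]#[CH:4]>>CO[c:9]1[n:1](CC#N)[n:8][n:5][cH:4]1` the azide carries a cyanomethyl group on N1, and the alkyne carries a methoxy group on C9 and a hydrogen on C4. Within the azide, N1 is the substituted end of the chain, N8 is the central atom with the formal positive charge, and N5 is the terminal atom with the formal negative charge. The alkyne offers C9 and C4, joined by a triple bond, with an oxygen on C9 and a methyl group on that oxygen. Each end of the azide chain must meet a carbon for a ring to close, and the product shows the pairing that this step takes: N1 is bonded to C9, and N5 is bonded to C4. Two bonds form in this step, N1-C9 and N5-C4, and neither reactant loses an atom. The product `CO[c:9]1[cH:4][n:5][n:8][n:1]1CC#N` is a triazole, a five-membered ring of three nitrogens and two carbons, running N1, N8, N5, C4, C9 and back to N1. The methoxy group stands on C9, directly beside N1, which keeps the cyanomethyl group, so the two substituents occupy neighbouring ring atoms. C4 keeps its hydrogen and lies between C9 and N5. The methylene group and the cyano group lie outside the ring as drawn, and the cyano triple bond stands unchanged on both sides of the arrow. The formal charges of the azide are gone in the product, which is drawn neutral at every atom. At the saddle point the reacting atoms form a ring of five atoms. How high is that saddle point above the complex of the two reactants?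

Energies are electronic, at B3LYP-D3(BJ)/def2-SVP; the barrier is counted from the complex of the two partners; each number in a solvent rests on single points at the gas-phase geometries and is set against the gas phase; 0.5 kcal/mol or less counts as about the same. For this step the calculation arrives at a barrier of 17.8 kcal/mol in the gas phase. For acetonitrile, the conductor-like model raises the barrier by 0.6 kcal/mol; SMD raises it by 0.1 kcal/mol: the second counts as about the same as in the gas phase. For toluene, the conductor-like model raises the barrier by 0.4 kcal/mol; SMD lowers it by 0.5 kcal/mol: both count as about the same as in the gas phase. In the conductor-like model the barrier comes out about the same in acetonitrile and in toluene: 0.2 kcal/mol apart. The charges are IAO charges. The labelled atoms are the three nitrogens N1, N8 and N5 of the azide chain and the two alkyne carbons C9 and C4; at them N1-C9 and N5-C4 form, and N1-N8, N8-N5 and C9-C4 each drop in bond order. Signs aside, the labelled atoms bear 0.19 e less charge at the transition state than at the reactant end of the path. In every 100 steps computed alike whose labelled atoms bear over 0.10 e less charge, signs aside, at the transition state, acetonitrile in the conductor-like model lowers the barrier in 31, raises it in 33 and leaves it about the same in 36: this step belongs to the 33 with the higher barrier; in SMD acetonitrile leaves this step's barrier about the same.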